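The reacting molecule `c1ccc([N-:6][N+:9]#[CH:2])cc1` has a phenyl ring on N6 and a hydrogen on C2, with N9 between those two atoms. Opposite it stands `O=C(C(F)(F)F)[CH:3]=[CH2:5]`, where a trifluoroacetyl group sits on C3 and C5 is a methylene end. The second member is the same reaction with a methyl group in that position, `C[CH:3]=[CH2:5]`. As drawn, the trifluoroacetyl case runs `c1ccc([N-:6][N+:9]#[CH:2])cc1.O=C(C(F)(F)F)[CH:3]=[CH2:5]>>O=C(C(F)(F)F)[C@@H:3]1[CH:2]=[N:9][N:6](c2ccccc2)[CH2:5]1`: C2-C3 forms, N6-C5 forms, and a ring of five atoms closes. The group that varies thus stands directly on an atom that gains a bond, and C5, next to C3, takes the other new bond.

From the structures alone the forecaster reasoned that the phenyl-bearing molecule would be an electron-rich partner. A weakly donating methyl group should pair poorly with that partner, and the forecaster judged the methyl member to be an unactivated case. The forecaster thought that the trifluoroacetyl group would act as a strong acceptor and sharply lower the alkene's unoccupied orbital. It concluded that the trifluoroacetyl member would have the lower barrier. It assumed that bare electronic energies would exaggerate such effects, and it guessed a clear gap between the two members.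

For the energies, here the level is ωB97M-V/def2-TZVP//B3LYP-D3(BJ)/def2-SVP in the gas phase, energies are told in electronic energy and a barrier is measured from the separated molecules, save where something else is named. The blind forecast that the trifluoroacetyl member would have the lower barrier holds: the barrier in electronic energy above the separated molecules at ωB97M-V/def2-TZVP//B3LYP-D3(BJ)/def2-SVP in the gas phase for the methyl member, 8.2 kcal/mol, is higher than that for the trifluoroacetyl member, 1.3 kcal/mol. The blind forecast of 7.5 kcal/mol for the gap by which the trifluoroacetyl member would lie below the other, both barriers taken in electronic energy above the separated molecules at ωB97M-V/def2-TZVP//B3LYP-D3(BJ)/def2-SVP in the gas phase, came out 0.6 kcal/mol too large, which counts as a hit. With the trifluoroacetyl group on C3, the barrier in electronic energy above the separated molecules at ωB97M-V/def2-TZVP//B3LYP-D3(BJ)/def2-SVP in the gas phase of the trifluoroacetyl member lies 6.9 kcal/mol below that of the methyl member. The barrier in electronic energy above the separated molecules at B3LYP-D3(BJ)/def2-SVP in the gas phase for the trifluoroacetyl member, -2.7 kcal/mol, is lower than that for the methyl member, 4.6 kcal/mol.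

For the transition states, bond orders are Wiberg bond orders in the IAO basis and charges are IAO charges, at B3LYP-D3(BJ)/def2-SVP. C3 carries the group, so C2-C3 is the bond to ask about, with N6-C5 across the forming ring as the bond to set beside it. N6-C5 and C2-C3 are about equally far along at the transition state of the trifluoroacetyl member. Across the pair, the mean share of their change in bond order that the two forming bonds have made at the transition state of the methyl member, 23%, and that at the transition state of the trifluoroacetyl member, 23%, are about the same. On the position along the path, the transition state is early in both members. The trifluoroacetyl member shows a synchronicity of 0.91 at the transition state of the trifluoroacetyl member, and the methyl member has a synchronicity of 0.86 at the transition state of the methyl member.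

The end of the step comes next, with the ring closed: the reaction energy in electronic energy between the separate, relaxed molecules of the two sides at ωB97M-V/def2-TZVP//B3LYP-D3(BJ)/def2-SVP in the gas phase for the methyl member, -67.8 kcal/mol, is lower than that for the trifluoroacetyl member, -64.2 kcal/mol.

Charge is the remaining contrast, and it starts on C3, the atom that bears the group. The charge on C3 at the transition state of the methyl member, -0.13 e, is more positive than that at the transition state of the trifluoroacetyl member, -0.22 e. C5, the atom that meets N6, comes next: the charge on C5 at the transition state of the trifluoroacetyl member, -0.24 e, is more positive than that at the transition state of the methyl member, -0.28 e. Does the charge on C5 at the transition state go along with the barrier in this pair? In this pair the lower barrier in electronic energy above the separated molecules at ωB97M-V/def2-TZVP//B3LYP-D3(BJ)/def2-SVP in the gas phase goes with the less negative charge on C5 at the transition state.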